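The groups on and next to the reacting atoms can be read directly from the reaction as drawn, `C[C@@H:1]1[CH:3]=[C:8](c2ccccn2)[CH2:2][C:9]1=[O:6]>>C/[CH:1]=[CH:3]\[C:8](c1ccccn1)=[CH2:2].[C-:9]#[O+:6]`. C1 carries a methyl group and one hydrogen and is a stereocentre; C2 is a methylene carbon; C3 carries one hydrogen; C8 carries a pyridyl ring, attached through the ring carbon next to the pyridine nitrogen; C9 is the carbonyl carbon, with O6 as its oxygen. The reactant `C[C@@H]1C=C(c2ccccn2)CC1=O` is a ketone whose ring has five members, all of them carbon, with one carbon-carbon double bond in that ring. On the other side stand two molecules: the diene `C=C(/C=C\C)c1ccccn1`, an open chain that keeps the methyl group and the pyridyl ring, and carbon monoxide `[C-]#[O+]`, which holds the carbonyl carbon and its oxygen.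

The step drawn here, read from left to right, is a cheletropic loss of carbon monoxide from a cyclic ketone to a diene.

In the ketone, C9 is bonded to C1 and to C2, the two ring neighbours of the carbonyl group. C1-C9 breaks and C2-C9 breaks, and the drawn structures show no bond forming between atoms that were not already joined. The ring is open in the diene, and C9 departs with O6 as a separate molecule. Within the remaining four-carbon chain, C1-C3 rises to a double bond and C8-C2 rises to a double bond, while C3-C8 drops to a single bond. That chain runs C1, C3, C8, C2, with the methyl group on the terminal carbon C1, the pyridyl ring on the inner carbon C8, and C2 as the methylene terminus. C9-O6 is drawn as a double bond in the ketone and as a triple bond in carbon monoxide, where the carbon bears a formal negative charge and the oxygen a formal positive charge. No hydrogen changes its carbon. The two breaking bonds differ at their carbon ends: C1 has a methyl group and C2 has none; C2 is bonded directly to C8, which bears the pyridyl ring, whereas C1 reaches C8 through C3. What the drawing fixes is the two ends of the step.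

Energies are electronic, at B3LYP-D3(BJ)/def2-SVP in the gas phase, counted from the minimum at the reactant end of the path; how far a bond has come means the share made of its change in Wiberg bond order between the path's two ends. This step's barrier is 57.2 kcal/mol and its reaction energy +31.2 kcal/mol. The saddle point in numbers: C1-C9 2.16 Å (bond order 0.36) and C2-C9 2.14 Å (bond order 0.39). The 333 steps of its class, computed alike, have a median of 58% for how far the two breaking bonds have come at the saddle point, and eight of ten lie between 56% and 60%; here it is 61% on the mean: this step lies at the upper edge of that span, within a point of its end. Up to a reaction energy of +28.4 kcal/mol, their median, these steps make up the less uphill half, with saddle points at a median of 57%; the other half at 58%: within a point of each other: in this class the two halves do not part; this step is of the more uphill half. Taken class by class, 87 classes computed alike: the classes' saddle points lie at a median of 27% in the third with the most downhill median reaction energies (-107.9 kcal/mol to -31.5 kcal/mol), 39% in the middle third, 51% in the third at the uphill end (-9.5 kcal/mol to +39.7 kcal/mol); this step's class, at +28.4 kcal/mol, belongs to the last third; for related steps textbooks know this direction, the more downhill the earlier the saddle point, as the Hammond postulate. A next step of this step's class has 2 points to allow for around the class's median: eight of ten or more of its steps keep within that.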